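Which bonds have to be made and broken in `CC(=O)c1cc(C)[c:1]([N:9]=[N+:6]=[N-:3])[n:2]c1>>CC(=O)c1cc(C)[c:1]2[n:2](c1)[n:3][n:6][n:9]2`? One bond is drawn as new, N2-N3, and none is drawn as broken. The step drawn here, read from left to right, is an azide-tetrazole ring closure.

Read the drawing with care. C1 carries the azide chain N9, N6, N3, and N2 is the ring nitrogen joined to C1. The end of that chain, N3, has to bond to N2. When N2-N3 closes, C1, N2, N3, N6 and N9 make up a five-membered ring fused to the six-membered ring, which keeps its acetyl and methyl groups.

The drawing leaves open what the step costs. How high is the saddle point between these two structures? And what number does each level of theory give for it? A sceptic asks next where the geometries come from: the saddle point and the minima on both sides were optimised at B3LYP-D3(BJ)/def2-SVP, in the gas phase, and each other level is a single point on those geometries.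

What follows is electronic energy at B3LYP-D3(BJ)/def2-SVP in the gas phase, with each barrier counted from the reactant at its lowest located minimum, wherever nothing else is named. For this step the calculation finds a barrier that comes to 20.0 kcal/mol above the reactant at its lowest located minimum, in electronic energy at B3LYP-D3(BJ)/def2-SVP in the gas phase. The first single point brings a barrier that comes to 20.8 kcal/mol above the reactant at its lowest located minimum, in electronic energy at M06-2X/6-31G(d)//B3LYP-D3(BJ)/def2-SVP in the gas phase. The second brings a barrier that comes to 22.1 kcal/mol above the reactant at its lowest located minimum, in electronic energy at M06-2X/6-311+G(d,p)//B3LYP-D3(BJ)/def2-SVP in the gas phase.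

Now the other end of the path. On which side of the reactant does the product lie at each level? The geometry's own level gives a reaction energy of 1.3 kcal/mol between the reactant and the product, each at its lowest located minimum, in electronic energy at B3LYP-D3(BJ)/def2-SVP in the gas phase. The first single point brings a reaction energy of -4.9 kcal/mol between the reactant and the product, each at its lowest located minimum, in electronic energy at M06-2X/6-31G(d)//B3LYP-D3(BJ)/def2-SVP in the gas phase. The second brings a reaction energy of -2.6 kcal/mol between the reactant and the product, each at its lowest located minimum, in electronic energy at M06-2X/6-311+G(d,p)//B3LYP-D3(BJ)/def2-SVP in the gas phase.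

One question remains: how large is each shift in the barrier against the level of the geometry? Take the single points in the same order as before. In electronic energy in the gas phase, the change from B3LYP-D3(BJ)/def2-SVP to M06-2X/6-31G(d)//B3LYP-D3(BJ)/def2-SVP moves the barrier, counted from the reactant at its lowest located minimum, by 0.8 kcal/mol: the two values count as about the same. Next comes the other single point: in electronic energy in the gas phase, the change from B3LYP-D3(BJ)/def2-SVP to M06-2X/6-311+G(d,p)//B3LYP-D3(BJ)/def2-SVP raises the barrier, counted from the reactant at its lowest located minimum, by 2.1 kcal/mol.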